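How high is the barrier for this ring closure? We put the step on the board: `[Au+:1]<-1(<-[C:4](c2ccc(-c3ccc(-c4cn(CNC(=O)C)oc4=O)cc3)cc2[NH2:2])#[C:3]1C)<-[C:5]1N(C=CN1c1c(cccc1C)C)c1c(C)cccc1C>>[Au:1](<-[C:5]1N(C=CN1c1c(cccc1C)C)c1c(C)cccc1C)[C:4]1=[C:3]([NH2+:2]c2cc(-c3ccc(-c4cn(oc4=O)CNC(=O)C)cc3)ccc12)C`. We read Au1 holding the alkyne C4-C3 side-on, with a methyl group on C3 and an aryl ring on C4. That ring carries the amino nitrogen N2 on the ring carbon adjacent to the ring carbon bonded to C4, and a further benzene ring leads out to the heterocyclic tail. At the start Au1 holds a dixylyl imidazolylidene carbene. What happens here is the closure of a five-membered ring by a neighbouring heteroatom on a gold-bound alkyne. As drawn, C3-N2 forms while Au1-C3 breaks. Geometries and energies stem from OrbMol v2, a neural network potential. The system is a cation with one charge, computed without a counterion.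

The forecaster had the drawing, the kind of step, the method and a note on the starting form, and no number. The forecaster read the carbene as a strong donor that left the gold a moderate electrophile, and placed its xylyl rings too far from the closing site to add much cost. It judged that the gold would slip toward C4, whose aryl group could carry positive charge, while the ortho amino group could reach only C3, where the methyl hindered slightly yet helped hold charge. The forecaster reasoned that bending the alkyne for the endo closure and the aniline nitrogen's shared lone pair argued for a moderate barrier, with the remote biaryl tail polarising the system and stabilising charge in the gas phase. The forecaster saw a strong vinyl gold bond at C4 and a ring ammonium at N2, with the ring gaining little aromaticity. It reasoned that the new carbon-nitrogen bond and the loss of the alkyne pi bond pulled the end downhill, and that the localised charge on the bare ammonium held that back. It pictured a slightly early saddle, with the gold held almost by C4 alone.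

Now we turn to what the calculation gives. OrbMol v2 approximates ωB97M-V/def2-TZVPD; a small network taught at that level on similar steps corrected its electronic energies. Zero-point energy is left out of the electronic energies. Barriers count from the starting form, as gas-phase electronic energy, where nothing else is named. We find a climb of 14.8 kcal/mol in electronic energy to the saddle point. One initial conformer lies behind the barrier. On the barrier in electronic energy the forecaster said 13.0 kcal/mol, which is 1.8 kcal/mol too low. We also read a barrier that comes to 20.6 kcal/mol in electronic energy for the way back. Beside these numbers on the board we write 16.5 kcal/mol as the free energy of activation at 298 K and one atmosphere (low modes after Grimme). The correction enters the electronic energy only, and the thermal terms are the potential's own. The end lies 5.8 kcal/mol below the start in electronic energy. In free energy at 298 K the end lies at -0.2 kcal/mol against the start. The forecast of -9.0 kcal/mol for end minus start in electronic energy proved 3.2 kcal/mol too low.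

We take the geometry now, starting at the new bond. C3-N2 passes from 2.30 Å at the top of the barrier to 1.52 Å in the final form. For C3-N2 in the transition state the guess came to 2.02 Å, 0.28 Å too short. Then we walk around the metal and the alkyne. Au1-C4 is 2.23 Å in the starting form, 2.08 Å at the top of the barrier and 2.04 Å in the final form. C4-C3 passes from 1.23 Å through 1.26 Å at the top of the barrier to 1.33 Å. The angle Au1-C4-C3 runs from 74° through 107° at the top of the barrier to 130°. In the starting form Au1-C5 is 2.03 Å, at the top of the barrier 2.03 Å, in the final form 2.04 Å. We finish on the bond that breaks. In the starting form Au1-C3 is 2.24 Å, at the top of the barrier 2.72 Å, in the final form 3.07 Å. The guess of 2.60 Å for Au1-C3 in the transition state turned out 0.12 Å too short.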